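Read the groups on the reacting atoms straight off the drawing: `C/[N+:1]([CH2-:10])=[CH:4]/[C:5](C)=[O:7].c1cc([C:6]#[CH:2])ccn1>>C[N:1]1[CH2:10][C:6](c2ccncc2)=[CH:2][C@H:4]1[C:5](C)=[O:7]`. As drawn, from left to right, this step is a 1,3-dipolar cycloaddition of an azomethine ylide to an alkyne. The ylide, `C/[N+:1]([CH2-:10])=[CH:4]/[C:5](C)=[O:7]`, has N1 carrying a methyl group, a double bond to C4 and a single bond to the methylene end C10. N1 bears a formal plus charge and C10 a formal minus charge. C4 carries one hydrogen and an acetyl group, whose carbonyl carbon is C5 and whose oxygen is O7. The alkyne, `c1cc([C:6]#[CH:2])ccn1`, is a pyridine with a terminal alkyne on the ring carbon opposite the ring nitrogen. C6 is the alkyne carbon joined to the pyridine ring, and C2 is the end carbon with its one hydrogen. The product, `C[N:1]1[CH2:10][C:6](c2ccncc2)=[CH:2][C@H:4]1[C:5](C)=[O:7]`, is a single neutral molecule. It holds a five-membered ring of one nitrogen and four carbons. New on the product side are two carbon-carbon single bonds, C4-C2 and C10-C6. No link between two atoms is lost altogether. C2-C6, a triple bond in the alkyne, is a double bond in the product. The bond between N1 and C4, a double bond in the ylide, is a single bond in the product. The formal charges on N1 and C10 are gone. In the product, C4 is a stereocentre bonded to N1, C2, C5 and one hydrogen, and C6 is bonded to C10, C2 and the pyridine ring. The energies are electronic, in the gas phase; the geometries come from B3LYP-D3(BJ)/def2-SVP and stay the same at both levels; reaction energies are differences between the separate, relaxed molecules of the two sides. From B3LYP/def2-SVP to B3LYP-D3(BJ)/def2-SVP this step's reaction energy goes from -61.2 kcal/mol to -69.3 kcal/mol; that is a shift of -8.1 kcal/mol. In this class, with 482 steps counted, shifts run from -9.2 kcal/mol to -6.0 kcal/mol in eight cases of ten, with a median of -7.4 kcal/mol; among those counted, this step lies inside that span. As to a further step of the class, take 7.4 kcal/mol off its reaction energy at B3LYP/def2-SVP to estimate the one at B3LYP-D3(BJ)/def2-SVP, with a margin of 1.8 kcal/mol, that span's farthest reach from its median; it is the shift's spread that the margin measures: how near either level comes to the true value is another matter. Worked on this step, -61.2 kcal/mol less 7.4 kcal/mol makes -68.6 kcal/mol; the value computed at B3LYP-D3(BJ)/def2-SVP is -69.3 kcal/mol, a gap of 0.7 kcal/mol, inside the margin.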